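An aldehyde group and an amino-substituted carbon-carbon double bond sit on one chain in the step `C/[C:3](C[CH:4]=O)=[CH:2]/N>>C[C:3]1([CH2:2]N)C[C:4]1=O`, and a methylene group links C3 to C4. A carbon-carbon bond forms, a carbon-hydrogen bond forms, a carbon-hydrogen bond breaks and a carbon-carbon double bond becomes a single bond: this pattern the step shares with the other members of its class, steps that start from one molecule, all from a public data set, all recomputed alike. Membership goes by the changing bonds and by which of them share an atom, not by what else the molecule bears; the largest member has 9 non-hydrogen atoms. In the reactant, C4 is the aldehyde carbon and carries the carbonyl oxygen and H4. C2 and C3 are the two ends of the double bond: C2 bears the amino group and one hydrogen, and C3 bears a methyl group. The reacting atoms are therefore C2, C3, C4 and H4. The C4-H4 bond breaks and the C2-H4 bond forms. In the same step the C3-C4 bond forms and C3-C2 drops to a single bond. At the saddle point the reacting atoms form a ring of four atoms. The product is a cyclopropanone, in which the new C3-C4 bond closes a three-membered ring with the methylene carbon as its third member. C4 is now a ketone carbon, C3 a ring carbon bearing the methyl group and C2, and C2 the carbon of an aminomethyl group, with H4 as one of its two hydrogens. Both barriers are electronic energies in the gas phase, counted from the minimum at the reactant end of the path, on geometries from B3LYP-D3(BJ)/def2-SVP. This step's barrier is 72.2 kcal/mol at M06-2X/def2-TZVP and 73.0 kcal/mol at ωB97M-V/def2-TZVP: it moves by +0.8 kcal/mol. Among the 53 steps of its class computed alike the median move is -0.5 kcal/mol; between -2.0 kcal/mol and +0.8 kcal/mol lie eight of ten: this step lies at the upper edge of that span. A small median move, -0.5 kcal/mol: the allowance is what to mind; take the barrier at M06-2X/def2-TZVP of a next step computed alike and add the median of its class; the barrier at ωB97M-V/def2-TZVP should lie within 1.5 kcal/mol of that: it held in eight of ten or more of these steps. This step's own barriers, 72.2 kcal/mol at M06-2X/def2-TZVP and 73.0 kcal/mol at ωB97M-V/def2-TZVP, differ by 0.8 kcal/mol; with the median added the sum reads 71.7 kcal/mol and misses by 1.3 kcal/mol: within the allowance; on this step the median added makes the miss larger, not smaller. This step belongs to the 53 steps counted.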